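Notes to self on the cycloaddition `Cl[C:5]1=[CH:7]CC[CH:8]=[CH:4]1.NC(=O)[CH:9]=[CH2:3]>>NC(=O)[C@H:9]1[C@H:7]2CC[C@H:8]([CH:4]=[C:5]2Cl)[CH2:3]1`. Start with what the drawings show. The diene `Cl[C:5]1=[CH:7]CC[CH:8]=[CH:4]1` is a six-membered carbocycle. Its chlorine sits on C5, an inner carbon of the diene unit, next to the terminus C7. The other terminus, C8, is an unsubstituted ring carbon next to C4. Two methylene groups tie C7 and C8 to each other on the far side. The partner `NC(=O)[CH:9]=[CH2:3]` carries a primary amide group on C9, while C3 is a plain methylene end.

Two bonds form: C7-C9 forms and C8-C3 forms. That puts the amide-bearing carbon on the terminus beside the chlorinated C5. Within the diene, C7-C5 drops to a single bond, C4-C8 drops to a single bond, and C5-C4 rises to a double bond. In the alkene, C9-C3 drops to a single bond. The product `NC(=O)[C@@H]1C[C@H]2C=C(Cl)[C@@H]1CC2` is bicyclic, with chlorine on its remaining double bond. At the saddle point the reacting atoms form a ring of six atoms, the diene is s-cis and the approach is exo.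

How high is the barrier, and how does the number depend on the level that is asked? Convention for these notes: barriers are counted from the separated molecules; unless something else is named they are given in electronic energy, in the gas phase, at B3LYP-D3(BJ)/def2-SVP. The saddle point and the minima were optimised there; every other level is a single point on those structures. At the geometry's own level I have a barrier in electronic energy above the separated molecules at B3LYP-D3(BJ)/def2-SVP in the gas phase that comes to 9.7 kcal/mol, and alongside it a reaction energy in electronic energy between the separate, relaxed molecules of the two sides at B3LYP-D3(BJ)/def2-SVP in the gas phase that comes to -39.1 kcal/mol.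

Now the other levels, one by one. The next entry is a barrier in electronic energy above the separated molecules at B3LYP/6-31G(d)//B3LYP-D3(BJ)/def2-SVP in the gas phase that comes to 21.1 kcal/mol. Against the home value, in electronic energy in the gas phase, the change from B3LYP-D3(BJ)/def2-SVP to B3LYP/6-31G(d)//B3LYP-D3(BJ)/def2-SVP raises the barrier, counted from the separated molecules, by 11.4 kcal/mol. For the reaction itself this level has a reaction energy in electronic energy between the separate, relaxed molecules of the two sides at B3LYP/6-31G(d)//B3LYP-D3(BJ)/def2-SVP in the gas phase that comes to -29.0 kcal/mol.

What does the next level say? The single points yield a barrier in electronic energy above the separated molecules at PBE0-D3(BJ)/def2-SVP//B3LYP-D3(BJ)/def2-SVP in the gas phase that comes to 8.2 kcal/mol. Here in electronic energy in the gas phase, the change from B3LYP-D3(BJ)/def2-SVP to PBE0-D3(BJ)/def2-SVP//B3LYP-D3(BJ)/def2-SVP lowers the barrier, counted from the separated molecules, by 1.5 kcal/mol. Its companion number is a reaction energy in electronic energy between the separate, relaxed molecules of the two sides at PBE0-D3(BJ)/def2-SVP//B3LYP-D3(BJ)/def2-SVP in the gas phase that comes to -49.2 kcal/mol.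

The remaining level comes with a different basis set as well. The calculation finds a barrier in electronic energy above the separated molecules at ωB97M-V/def2-TZVP//B3LYP-D3(BJ)/def2-SVP in the gas phase that comes to 17.1 kcal/mol, with a reaction energy in electronic energy between the separate, relaxed molecules of the two sides at ωB97M-V/def2-TZVP//B3LYP-D3(BJ)/def2-SVP in the gas phase that comes to -40.2 kcal/mol. For the comparison with home, in electronic energy in the gas phase, the change from B3LYP-D3(BJ)/def2-SVP to ωB97M-V/def2-TZVP//B3LYP-D3(BJ)/def2-SVP raises the barrier, counted from the separated molecules, by 7.4 kcal/mol.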